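Student: If someone sees only the drawn structures of this ring expansion, how high a barrier and what kind of transition state do they arrive at, and how does that stand against the calculation?

Tutor: Let us begin with what the forecaster could see, and what not. It had the reactant `C=[C:5]1N(C)[CH:8]1[N:3]=[C:4]=N`, the product `[H]/N=[C:4]1\[N:3]=[CH:8]N(C)[C:5]1=C`, the list of bonds that change, the level and the medium. It saw no energy, no length and no bond order. What anyone can read off the drawing is this. The reactant holds a three-membered ring made of C5, C8 and the nitrogen that carries the methyl group. C5 also bears a methylene group outside the ring. C8 carries N3, and N3 is doubly bonded to C4, which is doubly bonded to a terminal nitrogen in turn. In the product C4-C5 forms and C5-C8 breaks, so C5 moves from C8 over to C4 and a five-membered ring results. At the saddle point the reacting atoms C5, C8, N3 and C4 form a ring of four atoms.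

From there the forecaster reasoned toward the barrier. It reasoned that the ring nitrogen could push its lone pair into the breaking bond, and that C8 would then be stabilised between two nitrogens. It thought that C5 would act as the attacking carbon and, mistakenly, that the methylene group would spread the electrons there; on this vinylic carbon the pair from the breaking bond lies in a σ orbital at right angles to the π bond. To the forecaster C4 should accept a new carbon bond readily, since two nitrogens flank it. The forecaster argued that opening the small ring and closing a conjugated five-membered one should make the step run downhill. Against this help it reasoned that a shift through a four-centre arrangement would be geometrically demanding, and that cutting a carbon-carbon bond would cost energy. The forecaster concluded that the barrier should be one that can still be crossed.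

For the geometry the forecaster expected C5-C8 to be stretched and C4-C5 to be still long. It reasoned that the downhill course would push the saddle toward the reactant, while the four-centre geometry would force both partial bonds to coexist. The forecaster judged the transition state to be central.

Now the calculation, and the geometry comes ahead of the energies. The new bond ends as a C4-C5 distance of 1.50 Å at the product end of the path. The optimised saddle point has a C4-C5 distance of 2.06 Å at the transition state. On this distance, the forecast of 2.15 Å for C4-C5 was 0.09 Å too long, which counts as a hit. The bond that opens the small ring starts as a C5-C8 distance of 1.47 Å at the reactant end of the path, and at the top of the path one finds a C5-C8 distance of 1.75 Å at the transition state. The forecast of 1.95 Å for C5-C8 was 0.20 Å too long.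

Lengths tell where the atoms are; how the bonding itself stands needs another measure. A word on that measure: bond orders are Wiberg bond orders in the IAO basis and charges are IAO charges, at B3LYP-D3(BJ)/def2-SVP. For the new bond, C4-C5 has made 34% of its change in bond order at the transition state, and for the ring bond, C5-C8 has made 43% of its change in bond order. The two bonds at N3 that only change their order show a bond order of 1.21 for C8-N3 and a bond order of 1.50 for C4-N3. Over the pair that forms and breaks, on average the two forming and breaking bonds stand at 39% of their change in bond order. As to where the saddle point lies on the path, the blind forecast that the transition state would be central does not hold: this is an early transition state.

That leaves the energies, and they need a convention: barriers are counted from the minimum at the reactant end of the path; unless something else is named they are given in electronic energy, in the gas phase, at ωB97M-V/def2-TZVP//B3LYP-D3(BJ)/def2-SVP. The whole step comes with a reaction energy in electronic energy between the minima at the two ends of the path at ωB97M-V/def2-TZVP//B3LYP-D3(BJ)/def2-SVP in the gas phase that comes to -48.7 kcal/mol. Two other functionals were applied to the same structures. One of them yields a barrier in electronic energy above the minimum at the reactant end of the path at B3LYP-D3(BJ)/def2-SVP in the gas phase that comes to 55.4 kcal/mol. The other yields a barrier in electronic energy above the minimum at the reactant end of the path at M06-2X/def2-TZVP//B3LYP-D3(BJ)/def2-SVP in the gas phase that comes to 56.0 kcal/mol. The third functional puts the climb at a barrier in electronic energy above the minimum at the reactant end of the path at ωB97M-V/def2-TZVP//B3LYP-D3(BJ)/def2-SVP in the gas phase that comes to 54.2 kcal/mol. Set against this value, the blind forecast of 28.0 kcal/mol for the barrier in electronic energy above the minimum at the reactant end of the path at ωB97M-V/def2-TZVP//B3LYP-D3(BJ)/def2-SVP in the gas phase was 26.2 kcal/mol too low.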